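`CC(C)(C)[SiH2:4][CH2:2]/[CH:6]=[CH:9]/C`

Reading this as a synthetic chemist, I start with the drawing and the starting material as it stands. At the reactant end of the path, the silicon atom Si4 carries a tert-butyl group and two hydrogens, and its fourth bond goes to the methylene carbon C2. From C2 the chain runs to C6, and C6 is joined by a double bond, drawn trans, to C9, which bears a methyl group and a hydrogen. The change as drawn is `CC(C)(C)[SiH2:4][CH2:2]/[CH:6]=[CH:9]/C>>CC(C)(C)[SiH2:4][C@@H:9](C)[CH:6]=[CH2:2]`. The step drawn here, read from left to right, is a 1,3-silyl shift of an allylsilane.

Now read the two sides against each other. Si4-C2 breaks and Si4-C9 forms, so silicon passes from one end of the three-carbon unit to the other. C6-C9 drops to a single bond and C2-C6 rises to a double bond. On the right, C2 is a terminal methylene, C2 and C6 make up a vinyl group, and C9 carries four different groups: the silyl group, methyl, hydrogen and that vinyl group. The tert-butyl group and the hydrogens on Si4 keep their bonds in the drawing, and the methyl group stays on C9. Both sides are open chains with one carbon-carbon double bond and the same atoms, so the step is an isomerisation.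

What follows is electronic energy at B3LYP-D3(BJ)/def2-SVP in the gas phase wherever nothing else is named, with each barrier counted from the minimum at the reactant end of the path. Bond orders are Wiberg bond orders in the IAO basis and charges are IAO charges.

What are the distances from Si4 to C9 and to C2 on the climb? 24% into the stretch of the path in which the bonds change, the electronic energy at B3LYP-D3(BJ)/def2-SVP in the gas phase stands at 36.0 kcal/mol above the minimum at the reactant end of the path; Si4-C9 is 2.57 Å long (bond order 0.08), Si4-C2 is 2.03 Å long (0.66).

Where on the path does the transition state lie? The transition state comes at 52% of the stretch of the path in which the bonds change, and judged by how far the bond changes have come, the transition state is central.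

How high is the climb for Si4 to pass from C2 to C9? The climb comes out as a 48.9 kcal/mol barrier in electronic energy above the minimum at the reactant end of the path at B3LYP-D3(BJ)/def2-SVP in the gas phase, with a 46.5 kcal/mol barrier in electronic energy above the minimum at the reactant end of the path at ωB97M-V/def2-TZVP//B3LYP-D3(BJ)/def2-SVP in the gas phase beside it. Along the path the bonds change in one stage.

Where do Si4, C9 and C2 stand at the close of the stretch? 100% into the stretch of the path in which the bonds change, the electronic energy at B3LYP-D3(BJ)/def2-SVP in the gas phase stands at 24.0 kcal/mol above the minimum at the reactant end of the path; Si4-C9 is 1.95 Å long (bond order 0.80), Si4-C2 is 2.92 Å long (0.04). At 100% of that stretch the path is not yet at its end: the energy there lies 20.7 kcal/mol above the minimum at the product end of the path. The calculation gives a reaction energy of 3.3 kcal/mol in electronic energy between the minima at the two ends of the path at B3LYP-D3(BJ)/def2-SVP in the gas phase.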